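Start with the groups you can read off the drawing at the atoms that react: `C[C:6]#[C:3]C.C1COC([S:8][OH:1])O1>>C/[CH:6]=[C:3](\C)[S@:8](C1OCCO1)=[O:1]`. The step drawn here, read from left to right, is a syn addition of a sulfenic acid to an alkyne over five centres, giving the vinyl sulfoxide. What sits on the alkyne carbons? C3 and C6 each carry one methyl group. And on the other molecule? S8 carries O1, with H1 on O1, and its other neighbour is a carbon of a ring of five atoms; that carbon stands between the two ring oxygens. Which bonds change? H1 passes from O1 to C6: O1-H1 breaks and C6-H1 forms. C3-S8 is a new bond as well. C6-C3, a triple bond in the alkyne, is drawn as a double bond in the product. There the two methyl groups stand cis across that double bond. O1 is drawn doubly bonded to S8, and S8 is a stereocentre with O1, C3 and the ring carbon around it. The structures are the gas-phase ones throughout, and a solvent model is laid on them in single-point calculations; barriers are heights above the separated molecules; barriers are told in electronic energy, at B3LYP-D3(BJ)/def2-SVP. For this step a barrier of 11.6 kcal/mol in the gas phase stands beside one of 12.9 kcal/mol in a conductor-like polarizable continuum model of toluene; that makes a shift of +1.3 kcal/mol. With 338 steps of this class counted, the median shift of the barrier is +1.8 kcal/mol; eight of ten lie between +1.4 kcal/mol and +2.1 kcal/mol; this step belongs to those counted and lies below that span. Where a further step of this class comes in, to get the barrier in the conductor-like model of toluene, add 1.8 kcal/mol to the one in the gas phase; the margin on that is 0.4 kcal/mol (so far does the span reach from its median); the margin speaks of the shift alone and leaves open whether the continuum model is right. With this step's own numbers the rule reads 11.6 kcal/mol plus 1.8 kcal/mol, or 13.4 kcal/mol; computed in the conductor-like model of toluene, the barrier is 12.9 kcal/mol; the two lie 0.5 kcal/mol apart, outside the margin; with nothing added the gap would be 1.3 kcal/mol.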